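In `CC[N:5]=[N+:7]=[N-:6].Fc1cccc([C:1]#[CH:9])c1>>CC[n:5]1[n:7][n:6][c:1](-c2cccc(F)c2)[cH:9]1` the bonds to be made are N5-C9 and N6-C1. N5, which carries the ethyl group, joins C9, the alkyne carbon that bears hydrogen; N6, the terminal nitrogen of the azide, joins C1, the alkyne carbon that bears the fluorophenyl ring. No bond is drawn as breaking outright. N5-N7 and N7-N6 stay as links of the nitrogen chain, and C9-C1 stays as the link between the two carbons, now inside the new ring. That ring has five members, N5, N7, N6, C1 and C9, and the formal charges on N7 and N6 are gone in the product. The step drawn here, read from left to right, is a 1,3-dipolar cycloaddition of an azide to an alkyne. At the transition state the reacting atoms form a ring of five atoms.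

How high is that saddle point, and what does a single number for it stand for? From which zero is it counted, how far does the method of calculation move it, and what does a continuum medium do to it? The level is ωB97M-V/def2-TZVP//B3LYP-D3(BJ)/def2-SVP in the gas phase, the energies are given in electronic energy and a barrier is counted from the separated molecules, unless something else is named. The calculation finds a barrier that comes to 19.8 kcal/mol above the separated molecules, in electronic energy at ωB97M-V/def2-TZVP//B3LYP-D3(BJ)/def2-SVP in the gas phase.

A second zero lies at the reactant end of the path, where the two partners stand as a complex, a minimum of its own. From there the same saddle point has a barrier that comes to 23.6 kcal/mol above the complex of the two partners, in electronic energy at ωB97M-V/def2-TZVP//B3LYP-D3(BJ)/def2-SVP in the gas phase. How far apart do the two zeros lie on the level of the geometries? Counted from the complex of the two partners the barrier in electronic energy at B3LYP-D3(BJ)/def2-SVP in the gas phase is 5.4 kcal/mol higher than counted from the separated molecules. One caution: in a basis of this size each partner borrows the other's basis functions once the two are close, which lowers the complex and the transition state by a few kcal/mol against the separated molecules (basis-set superposition).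

The next variable is the method, while the geometries stay as they are. The barrier in electronic energy above the separated molecules in the gas phase, always with the saddle point and the minima on both sides as optimised at B3LYP-D3(BJ)/def2-SVP, comes to 14.5 kcal/mol at B3LYP-D3(BJ)/def2-SVP, 13.7 kcal/mol at B3LYP-D3(BJ)/6-31G(d), 19.7 kcal/mol at M06-2X/6-311+G(d,p), 17.4 kcal/mol at PBE0-D3(BJ)/def2-TZVP and 19.8 kcal/mol at ωB97M-V/def2-TZVP. The first comparison keeps the functional and swaps the basis set. Set against B3LYP-D3(BJ)/def2-SVP, B3LYP-D3(BJ)/6-31G(d)//B3LYP-D3(BJ)/def2-SVP moves the barrier, counted from the separated molecules, by 0.8 kcal/mol: the two values count as about the same; both barriers are in electronic energy in the gas phase. Two other functionals come next: set against B3LYP-D3(BJ)/def2-SVP, M06-2X/6-311+G(d,p)//B3LYP-D3(BJ)/def2-SVP raises the barrier, counted from the separated molecules, by 5.2 kcal/mol; both barriers are in electronic energy in the gas phase; set against B3LYP-D3(BJ)/def2-SVP, PBE0-D3(BJ)/def2-TZVP//B3LYP-D3(BJ)/def2-SVP raises the barrier, counted from the separated molecules, by 2.9 kcal/mol; both barriers are in electronic energy in the gas phase.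

Last comes the medium, with two continuum models for each of two solvents. The acetonitrile pair stands here: going from the gas phase to a conductor-like polarizable continuum model of acetonitrile at B3LYP-D3(BJ)/def2-SVP, in electronic energy, raises the barrier, counted from the separated molecules, by 1.4 kcal/mol; going from the gas phase to the SMD (solvation model based on density) continuum model of acetonitrile at B3LYP-D3(BJ)/def2-SVP, in electronic energy, moves the barrier, counted from the separated molecules, by 0.2 kcal/mol: the two values count as about the same. The toluene pair stands beside it: going from the gas phase to a conductor-like polarizable continuum model of toluene at B3LYP-D3(BJ)/def2-SVP, in electronic energy, moves the barrier, counted from the separated molecules, by 0.9 kcal/mol: the two values count as about the same; going from the gas phase to the SMD (solvation model based on density) continuum model of toluene at B3LYP-D3(BJ)/def2-SVP, in electronic energy, moves the barrier, counted from the separated molecules, by 0.4 kcal/mol: the two values count as about the same.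

Where does the step lead? The path ends at the minimum of the product `CCn1cc(-c2cccc(F)c2)nn1`. The step has a -71.1 kcal/mol reaction energy between the minima at the two ends of the path, in electronic energy at B3LYP-D3(BJ)/def2-SVP in the gas phase. The step ends with a -72.7 kcal/mol reaction energy between the minima at the two ends of the path, in electronic energy at ωB97M-V/def2-TZVP//B3LYP-D3(BJ)/def2-SVP in the gas phase.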